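The 2-pyridyl member is drawn as `O=[C:8]1[CH2:6][C@@:2](c2ccccn2)(C(F)(F)F)[O:7]1>>O=[C:8]=[CH2:6].FC(F)(F)[C:2](c1ccccn1)=[O:7]`, and the acetoxymethyl member as `CC(=O)OC[C@:2]1(C(F)(F)F)[CH2:6][C:8](=O)[O:7]1>>CC(=O)OC[C:2](C(F)(F)F)=[O:7].O=[C:8]=[CH2:6]`. The two reactions shown share their class: either one, taken from left to right as drawn, is a [2+2] cycloreversion of a beta-lactone to a ketene and a carbonyl compound.

The 2-pyridyl member and the acetoxymethyl member share the same core. On the left-hand side of each stands a single molecule, a beta-lactone, whose four-membered ring is made up of C2, C6, C8 and O7. C6 is a methylene carbon, C8 carries the carbonyl oxygen of the lactone, and C2 carries a trifluoromethyl group and the group that varies. On the right-hand side of each stand two molecules. One is ketene, the same molecule in both reactions, built from C6, C8 and the carbonyl oxygen on C8. The other is a carbonyl compound in which C2 is the carbonyl carbon and O7 its oxygen.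

Two bonds break, C6-C2 and O7-C8, so the ring is gone from the right-hand side. C6-C8 rises to a double bond, and C2-O7 rises to a double bond.

The changed group is a 2-pyridyl group in the 2-pyridyl member and an acetoxymethyl group in the acetoxymethyl member. On the left-hand side it sits on C2, an atom whose bonds change: the 2-pyridyl group is attached through the ring carbon next to its nitrogen, the acetoxymethyl group through its methylene carbon. On the right-hand side it sits on C2 again, now directly on the carbonyl carbon, and the ketene carries no part of it.

Neither the kind of energy nor the medium changes: each number is an electronic reaction energy in the gas phase; one definition serves both members: right-hand side less left-hand side, taken between the separate, relaxed molecules of the two sides; the same structures, those optimised at B3LYP-D3(BJ)/def2-SVP, are used at both levels; reaction energies are ranked with their signs, the more negative being the lower, and not ranked at 1.0 kcal/mol or less apart.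

For the reaction energy at B3LYP/def2-SVP the calculation returns 27.8 kcal/mol for the 2-pyridyl member and 31.4 kcal/mol for the acetoxymethyl member; the difference comes to 3.6 kcal/mol, and the lower value belongs to the 2-pyridyl member.

At B3LYP-D3(BJ)/def2-SVP the reaction energy of the 2-pyridyl member is 33.2 kcal/mol and that of the acetoxymethyl member 36.4 kcal/mol: a difference of 3.2 kcal/mol, and the 2-pyridyl member lies lower.

Run the acetoxymethyl member's reaction forwards and the 2-pyridyl member's backwards, on paper: the energy of that exchange is the acetoxymethyl member's reaction energy less the 2-pyridyl member's.

As the level changes, the 2-pyridyl member's reaction energy shifts by +5.4 kcal/mol, the acetoxymethyl member's by +5.0 kcal/mol; the difference between the two changes by 0.4 kcal/mol, from +3.6 kcal/mol to +3.2 kcal/mol.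

Within the class (170 counted pairs from 138 reactions), signs aside, the median is 5.2 kcal/mol for a reaction energy's shift and 0.4 kcal/mol for a difference's change, and 0.7 kcal/mol bounds the change in eight pairs out of ten; of 134 pairs with a lower member at B3LYP/def2-SVP, that member is still the lower at B3LYP-D3(BJ)/def2-SVP in 130, the other one in none, and the call is too close in 4; this pair was itself counted.

In the case of one more pair from this class, the difference at B3LYP-D3(BJ)/def2-SVP can be put equal to the one at B3LYP/def2-SVP, a rule that is off by 0.7 kcal/mol or less eight times out of ten; in 130 of the 134 ranked pairs the lower member stays the same; for a single reaction energy the median shift is 5.2 kcal/mol, two times the difference's 0.4 kcal/mol or more; whether either level is right in itself, these counts do not say.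

This pair's own difference changes by 0.4 kcal/mol between the two settings, within the rule's 0.7 kcal/mol; and the 2-pyridyl member keeps the lower reaction energy from B3LYP/def2-SVP to B3LYP-D3(BJ)/def2-SVP.

How often such an estimate holds was counted on some computed cases of the class; for further cases it may hold less often.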